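What does each molecule bring to `C=C[C:3]#[N+:6][O-:7].CO[C:4]#[CH:9]>>C=C[c:3]1[n:6][o:7][cH:9][c:4]1OC`, and which bonds does the drawing make new?

As drawn, from left to right, this step is a 1,3-dipolar cycloaddition of a nitrile oxide to an alkyne.

A vinyl group sits on C3, the carbon of the nitrile oxide `C=C[C:3]#[N+:6][O-:7]`, and C3-N6 is drawn as a triple bond. N6 bears a formal positive charge and O7, the terminal atom, a formal negative one. The alkyne `[CH:9]#[C:4]OC` has different ends: a methoxy group sits on C4 and a hydrogen on C9, and C4-C9 is the triple bond. The product `C=C[c:3]1[n:6][o:7][cH:9][c:4]1OC` is one molecule, free of formal charges, with a five-membered ring of C3, N6, O7, C9 and C4. Two bonds are new. C3-C4 forms, joining the vinyl-bearing carbon to the methoxy-bearing carbon, and O7-C9 forms, joining the oxygen to the carbon that bears hydrogen. No link between two atoms is gone as drawn. C3-N6 and C4-C9, triple on the reactant side, are double bonds once the ring is drawn with localised bonds.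

Throughout this class two molecules become one; both reaction energies are differences between the separate, relaxed molecules of the two sides, product side less reactant side; geometries, harmonic frequencies and energies are all computed at B3LYP-D3(BJ)/def2-SVP in the gas phase; free energies are for ideal gases at 298.15 K, each species at 1 atm. A correction of +18.9 kcal/mol leads from this step's reaction energy of -84.5 kcal/mol in electronic energy to -65.6 kcal/mol in free energy. Two molecules end as one, so free motion has turned into vibration: the entropy term alone comes to +15.4 kcal/mol; the rest of the correction, +3.5 kcal/mol, is zero-point energy and thermal enthalpy. Over all 22,021 computed steps in which two molecules become one, whatever their class, none larger than 28 non-hydrogen atoms, the median of the corrections is +18.1 kcal/mol and four in five fall between +16.1 kcal/mol and +19.7 kcal/mol; for a step whose class is not counted, that gives: electronic reaction energy plus 18.1 kcal/mol, margin 2.0 kcal/mol. That count is mostly of cycloadditions, though, and a whole class of any kind can lie outside its margin, often at about 15 kcal/mol. The 231 steps counted for this class have their median correction at +18.6 kcal/mol, and four in five of the corrections lie between +17.1 kcal/mol and +20.4 kcal/mol; the step told here stands inside that range. To estimate the reaction energy in free energy of a further step of this class, add 18.6 kcal/mol to its electronic reaction energy and allow 1.8 kcal/mol (how far that range reaches from its median); a margin here is on the correction alone, not on the reaction energy's own accuracy. Here the rule by the count of molecules yields -66.4 kcal/mol and the calculation -65.6 kcal/mol: a gap of 0.8 kcal/mol, inside that rule's margin of 2.0 kcal/mol. With the class's median instead, -84.5 kcal/mol plus 18.6 kcal/mol makes -65.9 kcal/mol, 0.3 kcal/mol away from the computed -65.6 kcal/mol, inside the class's margin of 1.8 kcal/mol; of the two the class's rule lands nearer.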